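`[F-:1].C[N+:2](C)(C)[CH2:3]c1ccc(F)cc1`

The bond to be made is F1-C3 and the bond to be broken is C3-N2, in the reaction `[F-:1].C[N+:2](C)(C)[CH2:3]c1ccc(F)cc1>>Fc1ccc([CH2:3][F:1])cc1.C[N:2](C)C`. On the left stand the fluoride anion `[F-:1]` and the cation `C[N+:2](C)(C)[CH2:3]c1ccc(F)cc1`. In the cation, N2 carries three methyl groups and the methylene carbon C3, and it bears the formal positive charge. C3 is bonded to N2, to two hydrogens and to one carbon of a six-membered benzene ring. The ring also holds a fluorine at the position opposite to the carbon that holds C3; this fluorine is a different atom from F1 and keeps its bond to the ring on both sides of the reaction. On the right stand `[F:1][CH2:3]c1ccc(F)cc1`, in which C3 carries F1 in place of N2, and the neutral amine `C[N:2](C)C`, in which N2 keeps its three methyl groups. The left side holds one negative and one positive formal charge, and the right side holds none. C3 is the atom at which both changes take place, while F1 and N2 each stand in one of the two bonds.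

As drawn, from left to right, this step is a bimolecular nucleophilic substitution at an onium salt by an anion. The path runs in one stage. In what follows, bond orders are Wiberg bond orders in the IAO basis. For the energies, read every energy as electronic energy at B3LYP-D3(BJ)/ma-def2-SVP (with p functions on hydrogen) in a conductor-like polarizable continuum model of acetonitrile unless the sentence names something else, and every barrier as measured from the complex of the two partners; the geometries were optimised in that medium too.

How far from C3 do F1 and N2 stand on the way up? 2% of the way along the stretch of the path in which the bonds change the electronic energy at B3LYP-D3(BJ)/ma-def2-SVP (with p functions on hydrogen) in a conductor-like polarizable continuum model of acetonitrile lies 11.2 kcal/mol above the complex of the two partners; F1-C3 measures 2.44 Å (bond order 0.04), C3-N2 measures 1.66 Å (0.81).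

Where does the transition state lie? The transition state lies at 54% of the stretch of the path in which the bonds change. How high is that barrier? The calculation gives a 26.1 kcal/mol barrier above the complex of the two partners, in electronic energy at B3LYP-D3(BJ)/ma-def2-SVP (with p functions on hydrogen) in a conductor-like polarizable continuum model of acetonitrile. Beside it stands a 28.9 kcal/mol barrier above the complex of the two partners, in electronic energy at ωB97M-V/def2-TZVP//B3LYP-D3(BJ)/ma-def2-SVP (with p functions on hydrogen) in a conductor-like polarizable continuum model of acetonitrile. What is the position of this transition state between the two ends, judged by the bond orders? At the transition state the two forming and breaking bonds stand, on average, at 51% of their change in bond order; under 40% counts as early and over 60% as late, so it is central; the per cent of the stretch measures something else, the place on the way.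

And how far from C3 do F1 and N2 stand on the other side of the transition state? 77% of the way along the stretch of the path in which the bonds change the electronic energy at B3LYP-D3(BJ)/ma-def2-SVP (with p functions on hydrogen) in a conductor-like polarizable continuum model of acetonitrile lies 22.0 kcal/mol above the complex of the two partners; F1-C3 measures 1.71 Å (bond order 0.57), C3-N2 measures 2.39 Å (0.15). At 77% of that stretch the path is not yet at its end: the energy there lies 11.9 kcal/mol above the minimum at the product end of the path. The step has a reaction energy between the minima at the two ends of the path, in electronic energy at B3LYP-D3(BJ)/ma-def2-SVP (with p functions on hydrogen) in a conductor-like polarizable continuum model of acetonitrile that comes to 10.1 kcal/mol.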